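Study notes on one step, drawn as `CC(C)[N:4]=[N+:5]=[N-:3].C1COC([C:7]#[CH:9])O1>>CC(C)[n:4]1[n:5][n:3][c:7](C2OCCO2)[cH:9]1`.

The forecaster thought that neither molecule was strongly activated. As drawn, from left to right, this step is a 1,3-dipolar cycloaddition of an azide to an alkyne. Partner A is `CC(C)[N:4]=[N+:5]=[N-:3]`, which bears N3, N4 and N5, and partner B is `[CH:9]#[C:7]C1OCCO1`, which bears C7 and C9.

Reading the drawing: N3 is the open end of the azide chain, N4 carries the isopropyl group and N5 sits between them. As drawn, N5 bears the formal positive charge and N3 the formal negative charge. C7 and C9 are joined by the triple bond. C9 is the terminal carbon with its hydrogen, and C7 carries the dioxolane ring. Two bonds have to form, N4-C9 and N3-C7, and that closes a ring of five atoms: N4, N5, N3, C7 and C9. The product keeps the isopropyl group on N4 and the dioxolane ring on C7, with the hydrogen still on C9.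

The forecaster reasoned that the barrier should come from this lack of activation and from the entropic cost of ordering two molecules into a cycle. The forecaster mistook N3 for the more nucleophilic end of the azide, which is in fact the substituted nitrogen N4, and reasoned that C7 should be the more electrophilic alkyne carbon. It expected N3-C7 to be slightly shorter than N4-C9. It thought the isopropyl group on N4 would impede N4-C9, and it expected that bond to form at the less polarized end. The forecaster reasoned that a strongly exergonic step should have an early transition state, and it concluded that both forming bonds would still be long against their final lengths.

Now the calculation, geometry to begin with. The optimised transition state has an N3-C7 distance of 2.20 Å at the transition state. The forecast of 2.20 Å for N3-C7 came out exactly right, which counts as a hit. On the isopropyl side of the forming ring, the computed structure has an N4-C9 distance of 2.18 Å. The forecast of 2.28 Å for N4-C9 came out 0.10 Å too long, which counts as a hit. N4-C9 at the transition state, 2.18 Å, and N3-C7, 2.20 Å, are about the same.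

For the energies, here the level is ωB97M-V/def2-TZVP//B3LYP-D3(BJ)/def2-SVP in the gas phase, energies are told in free energy (harmonic, 1 atm) and a barrier is measured from the complex of the two partners, save where something else is named. Begin with the frontier orbitals. Partner A has the HOMO of partner A at -6.9 eV at B3LYP-D3(BJ)/def2-SVP and the LUMO of partner A at -0.7 eV at B3LYP-D3(BJ)/def2-SVP. Partner B has the HOMO of partner B at -7.3 eV at B3LYP-D3(BJ)/def2-SVP and the LUMO of partner B at 0.6 eV at B3LYP-D3(BJ)/def2-SVP. The gap from the HOMO of partner A to the LUMO of partner B at B3LYP-D3(BJ)/def2-SVP, 7.5 eV, is larger than the gap from the HOMO of partner B to the LUMO of partner A at B3LYP-D3(BJ)/def2-SVP, 6.7 eV.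

How much does a surrounding continuum move the barrier? Going from the gas phase to the SMD (solvation model based on density) continuum model of toluene at B3LYP-D3(BJ)/def2-SVP, in electronic energy, moves the barrier, counted from the complex of the two partners, by 0.7 kcal/mol: the two values count as about the same. Same question for the second model: going from the gas phase to the SMD (solvation model based on density) continuum model of acetonitrile at B3LYP-D3(BJ)/def2-SVP, in electronic energy, moves the barrier, counted from the complex of the two partners, by 0.7 kcal/mol: the two values count as about the same.

On the height of the barrier itself, one set of structures, the saddle point and the minima on both sides as optimised at B3LYP-D3(BJ)/def2-SVP, gives a barrier in free energy (harmonic, 1 atm) above the complex of the two partners in the gas phase of 21.4 kcal/mol at B3LYP-D3(BJ)/def2-SVP, 20.7 kcal/mol at B3LYP/6-31G(d), 20.5 kcal/mol at PBE0-D3(BJ)/def2-SVP, 25.0 kcal/mol at ωB97X-D/6-311+G(d,p) and 24.4 kcal/mol at ωB97M-V/def2-TZVP. The blind forecast of 26.0 kcal/mol for the barrier in free energy (harmonic, 1 atm) above the complex of the two partners at ωB97M-V/def2-TZVP//B3LYP-D3(BJ)/def2-SVP in the gas phase came out 1.6 kcal/mol too high, which counts as a hit.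

Over the whole step the calculation has a -66.2 kcal/mol reaction energy in free energy (harmonic, 1 atm) between the minima at the two ends of the path at ωB97M-V/def2-TZVP//B3LYP-D3(BJ)/def2-SVP in the gas phase. The path has a single stage.

What does the transition state look like? By bond order is meant the Wiberg bond order in the IAO basis, by charge the IAO charge, at B3LYP-D3(BJ)/def2-SVP. The forming bonds there stand at a bond order of 0.29 for N4-C9 at the transition state and a bond order of 0.28 for N3-C7. The bonds of the azide chain and the alkyne sit at a bond order of 1.46 for N4-N5, a bond order of 2.13 for N5-N3 and a bond order of 2.55 for C9-C7. N4-C9 has made 22% of its change in bond order, and N3-C7 has made 21% of its change in bond order. On average the two forming bonds stand at 22% of their change in bond order. The computed structure also has a synchronicity of 0.97 at the transition state. N4-C9 and N3-C7 are about equally far along at the transition state, and along the path N4-C9 and N3-C7 change together.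

Charges at the reacting atoms, reactant end against transition state, come next. The azide nitrogen bearing the isopropyl group has N4 with a charge of -0.30 e at the reactant end of the path, then N4 with a charge of -0.20 e at the transition state. The open end of the chain has N3 with a charge of -0.22 e at the reactant end of the path, then N3 with a charge of -0.16 e at the transition state. The terminal alkyne carbon has C9 with a charge of -0.20 e at the reactant end of the path, then C9 with a charge of -0.19 e at the transition state. The carbon bearing the dioxolane ring has C7 with a charge of -0.07 e at the reactant end of the path, then C7 with a charge of -0.09 e at the transition state.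

For comparison, the finished ring has an N4-C9 distance of 1.36 Å at the product end of the path and an N3-C7 distance of 1.36 Å. The blind forecast that the transition state would be early holds: the saddle point is early.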